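`c1(NC(=O)CCc2ccc(Oc3sccc3)c(OC[CH:8]=[CH2:2])[c:5]2)ccc(cc1)C(NO)=O`

Start with the bonds C8-C5 and C2-C8 in this step: `c1(NC(=O)CCc2ccc(Oc3sccc3)c(OC[CH:8]=[CH2:2])[c:5]2)ccc(cc1)C(NO)=O>>C(Cc1ccc(c2OC[C@H:8]([CH2:2])[c:5]12)Oc1cccs1)C(Nc1ccc(C(=O)NO)cc1)=O`. Compare the two sides. C8-C5 forms, C2-C8 turns into a single bond, and no bond breaks as drawn. The step is an attack of an aryl radical on an allyl group that closes a five-membered ring.

What do you find around the reacting atoms? In the reactant, C5 is the benzene ring carbon with the unpaired electron. Both of its ring neighbours carry substituents: one holds the oxygen of the allyl ether, the other holds the chain with the amide. The carbon next to that ether carbon bears a thiophene ring through a second oxygen. C8 is the inner alkene carbon, tied to the ether oxygen through a methylene group, and C2 is the terminal methylene. In the product, C5 is bonded to C8, and the unpaired electron sits on C2, outside the new ring.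

Now, how far apart are C8 and C5 at the saddle point, and what has happened to the alkene bond there? The optimised structure has a C8-C5 distance of 2.30 Å in the transition state, with C2-C8 of length 1.35 Å in the transition state. Compare C2-C8 at 1.33 Å at the path's reactant end and C2-C8 at 1.48 Å at the product end of the path. The new bond appears as C8-C5 at 1.53 Å at the path's product end.

How high is the climb to that transition state? OrbMol v2 (a neural network potential) produced the coordinates and energies. For the energies, the measure is gas-phase free energy (298 K, 1 atm, Grimme's treatment of low modes), from the minimum at the start of the path. The calculation shows a 1.9 kcal/mol barrier. And where does the step finish? You get a reaction energy that comes to -32.5 kcal/mol from start to end of the path. The path began from a single initial conformer. The potential was trained to match ωB97M-V in def2-TZVPD.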